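Read the groups off the drawing: in `CC(C)[C:4](C)=[C:9]=O.FC(F)C[CH:8]=[O:3]>>CC(C)[C@@:4]1(C)[C:9](=O)[O:3][C@H:8]1CC(F)F`, C4 carries a methyl group and an isopropyl group, while C8 carries one hydrogen and a methylene group that leads on to a difluoromethyl group. The step drawn here, read from left to right, is a [2+2] cycloaddition of a ketene with a carbonyl compound to a beta-lactone. What does each molecule on the left bring? The ketene `C[C:4](=[C:9]=O)C(C)C` brings C4, its outer carbon, double-bonded to C9, its central carbon, and C9 is double-bonded to an oxygen in turn. The aldehyde `[O:3]=[CH:8]CC(F)F` brings C8, double-bonded to O3, and you will find both fluorines on the carbon beyond the methylene group, two carbons away from C8. And what stands on the right? One molecule, `CC(C)[C@@:4]1(C)[C:9](=O)[O:3][C@H:8]1CC(F)F`, which holds a four-membered ring. Which bonds are new there? Two bonds form: C4-C8 joins the outer ketene carbon to the aldehyde carbon, and C9-O3 joins the central ketene carbon to the aldehyde oxygen. What is gone? C4-C9 drops to a single bond, and C8-O3 drops to a single bond. Now look at the reacting carbons in the product: C4 bears no hydrogen, C8 bears one, and the drawing gives each of them a defined configuration. Each reaction energy is the difference between the separate, relaxed molecules of the two sides: what the product side has, less what the reactant side has; a single level serves throughout, B3LYP-D3(BJ)/def2-SVP in the gas phase, for geometries and harmonic frequencies too; throughout this class two molecules become one; free energies are for ideal gases at 298.15 K, each species at 1 atm. The correction of this step is +19.2 kcal/mol: its reaction energy is -35.8 kcal/mol in electronic energy and -16.6 kcal/mol in free energy. The entropy term alone comes to +15.5 kcal/mol: the product is one molecule where two moved and turned freely, and that motion is now vibration; the remaining +3.7 kcal/mol of the correction comes from zero-point energy and thermal enthalpy. Leaving the class aside and counting all 22,021 computed steps in which two molecules become one, none larger than 28 non-hydrogen atoms, the correction has a median of +18.1 kcal/mol, and four in five lie between +16.1 kcal/mol and +19.7 kcal/mol; for a similar step of a class not counted here: add 18.1 kcal/mol to its electronic reaction energy; margin 2.0 kcal/mol. The margin is too narrow for some kinds of joining, though, whose correction is only about 15 kcal/mol. Set apart as this class, 383 counted steps show a median correction of +18.2 kcal/mol, with +17.1 kcal/mol to +19.0 kcal/mol for four in five; this step's own correction lies over that range. The finer rule puts the reaction energy in free energy of a further step of the class at its electronic reaction energy plus 18.2 kcal/mol, margin 1.1 kcal/mol (how far that range reaches from its median); a margin here is on the correction alone, not on the reaction energy's own accuracy. The coarser rule, worked on this step, gives -17.7 kcal/mol where the calculation has -16.6 kcal/mol: 1.1 kcal/mol apart, inside the coarser rule's margin of 2.0 kcal/mol. The class's rule on this step: -35.8 kcal/mol plus 18.2 kcal/mol gives -17.6 kcal/mol, 1.0 kcal/mol from the computed -16.6 kcal/mol, inside the class's margin of 1.1 kcal/mol; the nearer estimate is the class's; since the class's margin is the longer side of the class's range, a step beyond the end nearer the median can still lie inside that margin.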